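The bonds to be made stand in the drawing `[CH:3]#[N+:6][S-:7].C[C:4]1=[CH:1]CCC1=O>>C[C@:4]12C(=O)CC[C@H:1]1[CH:3]=[N:6][S:7]2`: C3-C1 and S7-C4 have to form. Two drawn multiple bonds give way in the same step. C1-C4 drops to a single bond, and C3-N6 drops to a double bond.

As drawn, from left to right, this step is a 1,3-dipolar cycloaddition of a nitrile sulfide to an alkene.

In the chain of C3, N6 and S7, the formal positive charge stands on N6 and the formal negative charge on S7, and C3 carries one hydrogen. The ends of this chain are C3 and S7. In the other partner, C4 carries the methyl group and is bonded to the carbonyl carbon, while C1 carries one hydrogen. The new ring in the product holds five atoms, C1, C3, N6, S7 and C4, and it shares C1-C4 with the original carbon ring.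

The saddle point and the minima on both sides were optimised at B3LYP-D3(BJ)/def2-SVP, and each other level here is a single point on those structures. How high is the saddle point at the level of its own optimisation? What number do the other levels give for it, and what do they give for the whole step?

For the energies that come now, the level is B3LYP-D3(BJ)/def2-SVP in the gas phase and the energies are given in electronic energy, unless something else is named; a barrier is counted from the separated molecules. The calculation at the level of the optimisation finds a 4.0 kcal/mol barrier in electronic energy above the separated molecules at B3LYP-D3(BJ)/def2-SVP in the gas phase. The first single point comes out with a 4.4 kcal/mol barrier in electronic energy above the separated molecules at B3LYP-D3(BJ)/6-31G(d)//B3LYP-D3(BJ)/def2-SVP in the gas phase. The second single point yields an 11.5 kcal/mol barrier in electronic energy above the separated molecules at ωB97X-D/def2-TZVP//B3LYP-D3(BJ)/def2-SVP in the gas phase.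

Now the whole step, from the reactants to the bicyclic product. The level of the optimisation gives a -40.9 kcal/mol reaction energy in electronic energy between the separate, relaxed molecules of the two sides at B3LYP-D3(BJ)/def2-SVP in the gas phase. The first single point has a -41.8 kcal/mol reaction energy in electronic energy between the separate, relaxed molecules of the two sides at B3LYP-D3(BJ)/6-31G(d)//B3LYP-D3(BJ)/def2-SVP in the gas phase. The second single point has a -43.9 kcal/mol reaction energy in electronic energy between the separate, relaxed molecules of the two sides at ωB97X-D/def2-TZVP//B3LYP-D3(BJ)/def2-SVP in the gas phase.

What remains is the barrier at each single point, set against the level of the optimisation. For the first of them, going from B3LYP-D3(BJ)/def2-SVP to B3LYP-D3(BJ)/6-31G(d)//B3LYP-D3(BJ)/def2-SVP, in electronic energy in the gas phase, moves the barrier, counted from the separated molecules, by 0.5 kcal/mol, which counts as about the same. For the second, going from B3LYP-D3(BJ)/def2-SVP to ωB97X-D/def2-TZVP//B3LYP-D3(BJ)/def2-SVP, in electronic energy in the gas phase, raises the barrier, counted from the separated molecules, by 7.6 kcal/mol.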